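A: Both sides of this step hold the same atoms, the same bonds and the same alkene geometry: `[CH3:3][N:1]([CH2:5]/C=C/c1ccccc1)[C:2](=[O:7])[c:6]1[cH:4]ccc2ccccc21`.

B: Reading outward from the middle, C2 carries the carbonyl oxygen O7, and C2 is bonded to N1 and to C6, a ring carbon of a naphthalene.

A: N1 bears no hydrogen. It carries the methyl carbon C3 and the methylene carbon C5, and C5 leads through an alkene to a phenyl ring.

B: C6 sits beside a ring-fusion carbon on one flank and beside C4, which bears a hydrogen, on the other.

A: The motion is a turn about the bond from carbon to nitrogen in a tertiary amide.

B: The naphthalene stays attached at C2 throughout, with its fused ring beside the carbonyl and the phenyl end far out on its chain.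

A: Both geometries and energies were computed with OrbMol v2 (a neural network potential).

B: The drawing leaves several things open. Which group stands on the oxygen side at each end? How far round does the carbonyl go, and what happens at the nitrogen on the way? Does the naphthalene sit still meanwhile? And how much energy does the passage cost?

A: Start with the oxygen side. The side of O7 is held by C3 in the form it leaves and by C5 in the form it reaches. At the transition state the dihedral angle O7-C2-N1-C3 comes to 68°; it is about -5° in the form it leaves and about 175° in the form it reaches. The torsion O7-C2-N1-C5 is about -165° in the form it leaves, -60° at the saddle point and about 10° in the form it reaches. At the saddle point C3 and C5 straddle the carbonyl plane and lean toward O7.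

B: And the bond that turns, together with its nitrogen?

A: In the form it leaves C2-N1 is 1.37 Å, at the saddle point 1.44 Å, in the form it reaches 1.36 Å. The angle sum at N1 goes from 357° in the form it leaves to about 335° at the transition state and to 358° in the form it reaches.

B: And the naphthalene, with its fused ring beside the carbonyl?

A: C2-C6 turns as well on the way. The departure from flat about C2-C6 goes from about 70° in the form it leaves to about 5° in the transition structure and to about 80° in the form it reaches. C2-C6 measures 1.49 Å at the saddle, against 1.50 Å in the form it leaves and 1.50 Å in the form it reaches.

B: That leaves the energies.

A: Values are gas-phase electronic energy, measured from the starting form.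

B: The passage costs a barrier of 19.2 kcal/mol.

A: The path began from a single starting conformer.

B: The end lies 1.8 kcal/mol above the start.

A: Only one of the two ways over the top was followed.

B: The molecule, once over, faces a barrier of 17.4 kcal/mol for the way back.

A: The potential aims to copy ωB97M-V/def2-TZVPD.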